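In `C[c:10]1[n:4][n:9][cH:5][n:8][n:7]1.C[Si](C)(C)C[C:11]#[CH:6]>>C[Si](C)(C)C[C:11]1=[CH:6][C@@H:5]2[N:9]=[N:4][C@@:10]1(C)[N:7]=[N:8]2` the bonds to be made are C10-C11 and C5-C6. The step drawn here, read from left to right, is a Diels-Alder reaction of an azine with an alkyne. The azine `C[c:10]1[n:4][n:9][cH:5][n:8][n:7]1` is a six-membered ring of four nitrogen atoms and two carbon atoms, running C10, N4, N9, C5, N8, N7 and back to C10. C10 bears a methyl group and C5 a hydrogen atom, and these two carbons stand opposite each other in the ring. The alkyne `[CH:6]#[C:11]C[Si](C)(C)C` is terminal: C6 bears a hydrogen atom, and C11 bears a methylene group that carries the trimethylsilyl group. C10-C11 joins the methyl-bearing ring carbon to the inner alkyne carbon, and C5-C6 joins the other ring carbon to the terminal one. C11-C6 drops from a triple to a double bond. In the ring, C10-N4, C10-N7, N9-C5 and N8-C5 each drop to a single bond, while N4-N9 and N7-N8 each rise to a double bond. The product is a bicyclic compound in which C10 and C5 are bridgeheads, linked by three two-atom bridges: N4 and N9, N7 and N8, C11 and C6. C10 now bears the methyl group, N4, N7 and C11, and C5 bears its hydrogen atom, N9, N8 and C6. Measured from the separated molecules, the two barriers share one level, B3LYP-D3(BJ)/def2-SVP, which also gave geometries and harmonic frequencies; each gas counts as ideal, 1 atm, 298.15 K; in this class two molecules meet at the saddle point. The Gibbs free energy of activation is the electronic barrier plus the changes in zero-point energy and thermal enthalpy, plus the entropy term, which is minus the temperature times the change in entropy. This step shows 13.2 kcal/mol as electronic barrier and 28.7 kcal/mol in free energy, hence a correction of +15.5 kcal/mol. By itself the entropy term is +15.0 kcal/mol: two molecules that moved freely are one unit at the saddle point, and that motion is now vibration. +14.5 kcal/mol is the median correction over 182 of the class's steps, and +12.5 kcal/mol to +16.4 kcal/mol holds four in five of them; the step told here lies inside that range. A margin of 2.0 kcal/mol around the electronic barrier plus 14.5 kcal/mol took in at least four in five of these steps: keep it for a further step. For this step the sum is 27.7 kcal/mol, the computed barrier 28.7 kcal/mol: a gap of 1.0 kcal/mol, inside the margin.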